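`CCOC(=O)[C:8]1=[C:5](C)[CH2:7][O:3][C:1](=O)[CH2:9]1>>CCOC(=O)[C:8]([C:5](C)=[CH2:7])=[CH2:9].O=[C:1]=[O:3]`

`CC(=O)O[C:8]1=[C:5](C)[CH2:7][O:3][C:1](=O)[CH2:9]1>>CC(=O)O[C:8]([C:5](C)=[CH2:7])=[CH2:9].O=[C:1]=[O:3]`

The two reactions shown share their class: either one, taken from left to right as drawn, is a retro-hetero-Diels-Alder loss of carbon dioxide from a 3,6-dihydro-2-pyranone to a diene.

The ethoxycarbonyl member and the acetoxy member each have one molecule on the left-hand side: a six-membered ring that holds one oxygen atom and one carbonyl group. On the right-hand side of each stand two molecules, an open-chain diene and carbon dioxide. In both members, C9-C1 breaks and C7-O3 breaks, and the ring is gone. C1 keeps O3 and its carbonyl oxygen and becomes the carbon of carbon dioxide, where O3-C1 rises to a double bond. C7, C5, C8 and C9 form the chain of the diene: C9-C8 rises to a double bond, C5-C7 rises to a double bond, and C8-C5 drops to a single bond. The one group that is changed stands on C8. In the ethoxycarbonyl member it is joined to C8 through its carbonyl carbon, in the acetoxy member through an oxygen atom. On the left-hand side, C8 is a ring atom double-bonded to C5; on the right-hand side, it is an inner carbon of the diene, double-bonded to C9. On both sides the group therefore sits on an atom whose bonds change, next to C9, one end of C9-C1. C5 separates C8 from C7, the carbon end of C7-O3.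

Lower means more negative or less positive, and a lower member is named only where the two differ by more than 1.0 kcal/mol; both reaction energies are defined alike: the difference between the separate, relaxed molecules of the two sides, with the left-hand side subtracted; the four reaction energies are electronic energies, computed for the gas phase; the structures of reactants and products were optimised once, at B3LYP-D3(BJ)/def2-SVP, and both levels use them.

At B3LYP-D3(BJ)/def2-SVP, 6.9 kcal/mol is computed as the reaction energy of the ethoxycarbonyl member, 4.3 kcal/mol as that of the acetoxy member; the acetoxy member's reaction energy is the lower of the two, by 2.6 kcal/mol.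

The reaction energies at B3LYP-D3(BJ)/def2-TZVP are 0.5 kcal/mol (the ethoxycarbonyl member) and -2.4 kcal/mol (the acetoxy member), so that the acetoxy member lies 2.9 kcal/mol lower.

On paper, the acetoxy member's reaction forwards and the ethoxycarbonyl member's backwards add up to an exchange, whose energy is the acetoxy member's reaction energy less the ethoxycarbonyl member's.

Putting B3LYP-D3(BJ)/def2-TZVP in place of B3LYP-D3(BJ)/def2-SVP shifts the ethoxycarbonyl member's reaction energy by -6.4 kcal/mol and the acetoxy member's by -6.7 kcal/mol; the difference between the two changes by 0.3 kcal/mol, from -2.6 kcal/mol to -2.9 kcal/mol.

In this class, where 387 pairs of 306 reactions are counted, the median sizes are 6.6 kcal/mol for the shift of a reaction energy and 0.3 kcal/mol for the change of a difference; in eight pairs out of ten the change stays at 0.8 kcal/mol or less; for the 285 pairs that can be ranked at B3LYP-D3(BJ)/def2-SVP, the ranking at B3LYP-D3(BJ)/def2-TZVP is the same in 259, reversed in none and too close to call in 26; this pair is part of that count.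

If a further pair from the class is to be judged, carry the difference at B3LYP-D3(BJ)/def2-SVP over unchanged; eight times out of ten the difference at B3LYP-D3(BJ)/def2-TZVP lies within 0.8 kcal/mol of that; the ranking is kept in 259 of 285 ranked pairs; single reaction energies are shifted at least twice as much, 6.6 kcal/mol against 0.3 kcal/mol in the median; whether either level is right in itself, these counts do not say.

Held against that rule, this pair's difference changes by 0.3 kcal/mol, within the rule's 0.8 kcal/mol; at B3LYP-D3(BJ)/def2-SVP as at B3LYP-D3(BJ)/def2-TZVP, the lower reaction energy belongs to the acetoxy member.

How often such an estimate holds was counted on some computed cases of the class; for further cases it may hold less often.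

On the same geometries ωB97M-V/def2-TZVP gives reaction energies of +5.7 kcal/mol for the ethoxycarbonyl member and +2.9 kcal/mol for the acetoxy member. Whether the step for the acetoxy member is uphill or downhill therefore depends on the level.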